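How high is the barrier for `C=C[N:9]=[N+:1]=[N-:5].C[C:8](C)=[CH:6]C1OCCO1>>C=C[N:9]1[N:1]=[N:5][C@H:6](C2OCCO2)[C:8]1(C)C`, and how much does that number depend on the level of theory?

Let us begin with the bonds. Two bonds form, N9-C8 and N5-C6. No bond is lost outright: N9-N1 drops to a single bond and C8-C6 drops to a single bond. Now read the labels off the drawing. N9 is the azide nitrogen that carries the vinyl group, N1 is the middle nitrogen with the formal plus charge, and N5 is the end nitrogen with the formal minus charge. In the alkene, C8 carries two methyl groups, and C6 carries one hydrogen and a five-membered ring with two oxygen atoms. So the two ends of the nitrogen chain reach the two alkene carbons: N9 goes to C8 and N5 goes to C6.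

The step drawn here, read from left to right, is a 1,3-dipolar cycloaddition of an azide to an alkene.

At the saddle point the reacting atoms N9, N1, N5, C6 and C8 form a ring of five atoms. That saddle point and the minima on both sides were optimised at B3LYP-D3(BJ)/def2-SVP, and each other level that comes up here is a single point on those geometries.

Three things are open, then. What does going from the geometry's own level to each other level do to the barrier? How high is the barrier at each of them? And what reaction energy goes with each level?

The level is B3LYP-D3(BJ)/def2-SVP in the gas phase, the energies are given in electronic energy and a barrier is counted from the separated molecules, unless something else is named.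

Start with the level that has the same basis set as the geometry's own. With B3LYP-D3(BJ)/def2-SVP as the reference, B3LYP/def2-SVP//B3LYP-D3(BJ)/def2-SVP gives a barrier, counted from the separated molecules, that is 8.2 kcal/mol higher, in electronic energy in the gas phase. Next take the level that keeps the name of the functional and carries another basis set. With B3LYP-D3(BJ)/def2-SVP as the reference, B3LYP-D3(BJ)/6-31G(d)//B3LYP-D3(BJ)/def2-SVP moves the barrier, counted from the separated molecules, by no more than 0.4 kcal/mol, in electronic energy in the gas phase: the two values count as about the same. The last level has a functional of another name on that second basis set. With B3LYP-D3(BJ)/def2-SVP as the reference, M06-2X/6-31G(d)//B3LYP-D3(BJ)/def2-SVP gives a barrier, counted from the separated molecules, that is 4.8 kcal/mol higher, in electronic energy in the gas phase.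

Those are differences. Now for the barriers themselves, in the same order of levels, with the geometry's own level at the head. The barrier in electronic energy above the separated molecules in the gas phase, always with the saddle point and the minima on both sides as optimised at B3LYP-D3(BJ)/def2-SVP, comes to 11.4 kcal/mol at B3LYP-D3(BJ)/def2-SVP, 19.6 kcal/mol at B3LYP/def2-SVP, 11.0 kcal/mol at B3LYP-D3(BJ)/6-31G(d) and 16.2 kcal/mol at M06-2X/6-31G(d).

Now the reaction energies, again in that order. For the step as a whole, the calculation arrives at a reaction energy of -31.4 kcal/mol between the separate, relaxed molecules of the two sides, in electronic energy at B3LYP-D3(BJ)/def2-SVP in the gas phase. Next in line stands a reaction energy of -22.8 kcal/mol between the separate, relaxed molecules of the two sides, in electronic energy at B3LYP/def2-SVP//B3LYP-D3(BJ)/def2-SVP in the gas phase. Then comes a reaction energy of -31.7 kcal/mol between the separate, relaxed molecules of the two sides, in electronic energy at B3LYP-D3(BJ)/6-31G(d)//B3LYP-D3(BJ)/def2-SVP in the gas phase. The last level brings a reaction energy of -37.8 kcal/mol between the separate, relaxed molecules of the two sides, in electronic energy at M06-2X/6-31G(d)//B3LYP-D3(BJ)/def2-SVP in the gas phase.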